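`Clc1ccc([N:9]=[N+:4]=[N-:2])cc1.C1CC1[C:7]#[CH:6]`

We have two bonds to make on this board, N9-C6 and N2-C7, and the drawing marks none that break: `Clc1ccc([N:9]=[N+:4]=[N-:2])cc1.C1CC1[C:7]#[CH:6]>>Clc1ccc(-[n:9]2[n:4][n:2][c:7](C3CC3)[cH:6]2)cc1`. Let us walk through the left side of the arrow. The azide `[N-:2]=[N+:4]=[N:9]c1ccc(Cl)cc1` is a chain of three nitrogens, and we read it outward from the benzene ring. N9 is the nitrogen bonded to the ring, N4 sits in the middle with a formal plus charge, and N2 stands at the end of the chain with a formal minus charge. A chlorine sits on the ring carbon opposite N9. Now the partner. The alkyne `[CH:6]#[C:7]C1CC1` has C6-C7 as its triple bond; C6 bears the hydrogen and C7 bears the cyclopropyl group. That group is a three-membered ring of carbons.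

On the right of the arrow we have `Clc1ccc(-[n:9]2[cH:6][c:7](C3CC3)[n:2][n:4]2)cc1`. Its new ring has five members. We trace it with the marker: N9, N4, N2, C7, C6, and back to N9. N9 still holds the chlorophenyl group, C7 still holds the cyclopropyl group and C6 still holds its hydrogen, so C6 stands between N9 and C7 in the ring. N4-N2 and C6-C7 both lie in that ring.

The step drawn here, read from left to right, is a 1,3-dipolar cycloaddition of an azide to an alkyne.

Before we write any energy on the board, unless something else is named, an energy here is an electronic energy at B3LYP-D3(BJ)/def2-SVP in the gas phase and a barrier is counted from the complex of the two partners. The bond orders are of Wiberg's kind, in the IAO basis. The path runs in one stage.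

We put our marker on the computed path, at the pairs N9 with C6 and N2 with C7. 2% of the way along the stretch of the path in which the bonds change, the electronic energy at B3LYP-D3(BJ)/def2-SVP in the gas phase lies 14.0 kcal/mol above the complex of the two partners; N9-C6 measures 2.46 Å (bond order 0.07), N2-C7 measures 2.53 Å (0.07).

Where along the stretch does the transition state for N9-C6 and N2-C7 lie? The transition state is reached at 31% of the stretch of the path in which the bonds change. How high is that pass on the way to N9-C6 and N2-C7? The computed climb comes out as a 19.9 kcal/mol barrier at B3LYP-D3(BJ)/def2-SVP in the gas phase, in electronic energy, above the complex of the two partners. Beside it we write a 24.1 kcal/mol barrier at ωB97M-V/def2-TZVP//B3LYP-D3(BJ)/def2-SVP in the gas phase, in electronic energy, above the complex of the two partners. How far have the bond changes around N9, N2, C6 and C7 come at the transition state? Judged by how far the bond changes have come at the transition state, 22% on average (under 40% early, over 60% late), the transition state is early; the per cent of the stretch says where it lies on the way, which is another measure.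

What do N9-C6 and N2-C7 look like once the path is past the transition state? 51% of the way along the stretch of the path in which the bonds change, the electronic energy at B3LYP-D3(BJ)/def2-SVP in the gas phase lies 13.9 kcal/mol above the complex of the two partners; N9-C6 measures 2.02 Å (bond order 0.53), N2-C7 measures 1.90 Å (0.60). The path goes on beyond the point at 51% of that stretch: the energy there is still 78.9 kcal/mol above the minimum at the product end of the path. The calculation finds a reaction energy of -65.0 kcal/mol at B3LYP-D3(BJ)/def2-SVP in the gas phase, in electronic energy, between the minima at the two ends of the path.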